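The forecaster's first thought was that this step would be a ketone giving up an aldehyde while the remaining carbon skeleton becomes an alkene. Before going on with that reasoning, I want the structures down for myself.

The reactant is `C=NC(C)C(=O)CO`, with labels `C=N[CH:1]([C:5](=O)CO)[CH3:3]`. C1 carries the imine nitrogen, the methyl carbon C3 and the ketone carbon C5. H3 is one of the hydrogens on C3. The products are `O=[CH:5]CO` and `[CH2:3]=[CH:1]N=C`. Comparing the drawings: C5-C1 breaks, H3-C3 breaks, C5-H3 forms, and C1-C3 rises to a double bond. The reacting atoms C1, C3, H3 and C5 make a ring of four atoms at the transition state.

Now the forecast. The forecaster reasoned that a four-centre hydrogen shift tied to carbon-carbon cleavage would offer poor orbital overlap. It thought that the migrating hydrogen could bond only weakly to both of its carbon partners at once. From this it expected a very high barrier. The forecaster argued that the imine nitrogen would temper the barrier somewhat by conjugating with the developing double bond. The forecaster judged that keeping the carbonyl group would bring no large compensation. It reasoned that the step should cost energy overall, since a strong carbon-carbon single bond and a carbon-hydrogen bond would be traded for a new carbon-hydrogen bond and a pi bond. Because of that cost and the demanding hydrogen transfer, the forecaster expected a transition state resembling the products. The breaking carbon-carbon bond should then be substantially stretched, and the forecaster pictured the new carbon-hydrogen bond as already fairly short.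

Next, what the calculation gives, geometry before anything else. The four-membered ring at the saddle point shows 1.26 Å for C5-H3 and 1.50 Å for H3-C3 and 1.90 Å for C5-C1 at the transition state. On the two bonds to the hydrogen: H3-C3 at the transition state, 1.50 Å, is longer than C5-H3, 1.26 Å.

A note on definitions for later: bond orders are Wiberg bond orders in the IAO basis and charges are IAO charges, at B3LYP-D3(BJ)/def2-SVP on the data set's geometries. For the two breaking bonds, the bond order of C5-C1 at the transition state, 0.48, is larger than that of H3-C3, 0.32. The calculation also gives a bond order of 0.53 for C5-H3 at the transition state and a bond order of 1.18 for C1-C3. On how far each has come: C5-H3 has made 59% of its change in bond order, and H3-C3 has made 67% of its change in bond order. For the carbon-carbon bond, C5-C1 has made 49% of its change in bond order. As an average, the three forming and breaking bonds have made 58% of their change in bond order on average, and the calculation gives a synchronicity of 0.92 at the transition state. The charges in the ring come out as a charge of 0.12 e on H3 at the transition state and a charge of 0.27 e on C5.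

Then the energies, with the convention noted once: energies are given in electronic energy at B3LYP-D3/TZVP in the gas phase, unless something else is named, and a barrier is counted from the reactant as the data set optimised it on its own. The energies are the RGD1 data set's own, at B3LYP-D3/TZVP; the set assigned the saddle point to this reaction with a trained classifier and reports no path followed from it at a DFT level; bond orders and charges are ours, at B3LYP-D3(BJ)/def2-SVP on the data set's geometries. The calculation gives a barrier of 77.2 kcal/mol in electronic energy at B3LYP-D3/TZVP in the gas phase (above the reactant as the data set optimised it on its own). Between the two sides it gives a reaction energy of 26.4 kcal/mol in electronic energy at B3LYP-D3/TZVP in the gas phase (between the molecules of the two sides, each as the data set optimised it on its own). For the back reaction it gives a reverse barrier of 50.8 kcal/mol in electronic energy at B3LYP-D3/TZVP in the gas phase (above the separate products, each as the data set optimised it on its own).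

Now guess by guess. On the height: the blind forecast of 78.0 kcal/mol for the barrier in electronic energy at B3LYP-D3/TZVP in the gas phase (above the reactant as the data set optimised it on its own) came out 0.8 kcal/mol too high, which counts as a hit. On the look of the saddle point: the blind forecast that the transition state would be late does not hold: this is a central transition state. On the new bond to hydrogen: the blind forecast of 1.45 Å for C5-H3 at the transition state came out 0.19 Å too long. On the breaking carbon-carbon bond: the forecast of 2.15 Å for C5-C1 came out 0.25 Å too long.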